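The bonds to be made and changed lie between the labelled atoms of `CC(=O)[CH:3]=[N+:6]=[N-:5].C[CH:2]=[S:8]>>CC(=O)[C@H:3]1[N:6]=[N:5][C@@H:2](C)[S:8]1`. The step drawn here, read from left to right, is a 1,3-dipolar cycloaddition of a diazo compound to a thiocarbonyl group. C3-S8 and N5-C2 are the two new bonds. C3-N6 drops to a single bond, and S8-C2 drops to a single bond. The diazo compound `CC(=O)[CH:3]=[N+:6]=[N-:5]` carries an acetyl group and one hydrogen on C3; N6, bonded to C3, bears the formal positive charge, and the terminal N5 bears the formal negative charge. The thiocarbonyl compound `C[CH:2]=[S:8]` is thioacetaldehyde: C2 bears one hydrogen and a methyl group and is double-bonded to S8. The product `CC(=O)[C@H:3]1[N:6]=[N:5][C@@H:2](C)[S:8]1` is a five-membered ring, running C3, N6, N5, C2, S8, free of formal charges, with stereocentres drawn at C3 and C2. A barrier is counted from the separated molecules; the barriers told here are electronic energies, all at B3LYP-D3(BJ)/def2-SVP; a solvent model enters by single points alone, on the geometries optimised in the gas phase. The barrier of this step is 5.9 kcal/mol in a conductor-like polarizable continuum model of acetonitrile, 5.1 kcal/mol in the SMD (solvation model based on density) continuum model of acetonitrile: a change of -0.8 kcal/mol. Looking at all 48 counted steps of this class, this change of model moves the barrier by -0.6 kcal/mol in the median; -0.9 kcal/mol to -0.1 kcal/mol covers eight of ten steps; this step belongs to those counted and lies within that span. With a further step of the class in view, the barrier in the SMD model of acetonitrile is estimated as the one in the conductor-like model of acetonitrile less 0.6 kcal/mol, the margin being 0.5 kcal/mol, the span's greatest distance from the median; the margin is as wide as the shift scatters in the class and says nothing of a model's accuracy; more than half of the median shift is margin here (0.5 kcal/mol of 0.6 kcal/mol): the direction carries to a further step, the size much less so. Worked through for this step, 5.9 kcal/mol less 0.6 kcal/mol equals 5.3 kcal/mol, and the calculation in the SMD model of acetonitrile has 5.1 kcal/mol; the two lie 0.2 kcal/mol apart, inside the margin; without the 0.6 kcal/mol of the rule the gap is 0.8 kcal/mol.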